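`Br[C:8]([CH:1]=[CH2:3])=[CH2:5].C=CC(=O)[CH:4]=[CH2:2]`

Six atoms make up the ring in which the bonds change, C3, C1, C8 and C5 from one molecule and C2 and C4 from the other: `Br[C:8]([CH:1]=[CH2:3])=[CH2:5].C=CC(=O)[CH:4]=[CH2:2]>>C=CC(=O)[C@@H:4]1[CH2:5][C:8](Br)=[CH:1][CH2:3][CH2:2]1`. The first molecule is a diene with its four carbons in a row, C3, C1, C8 and C5, and a bromine on the inner carbon C8, right next to the methylene end C5. The second is divinyl ketone, a carbonyl group with a vinyl group on each side. The vinyl group that reacts is made of C2 and C4, with C4 bonded to the carbonyl carbon and C2 a bare methylene end. C3-C2 forms between one end of the diene and that methylene end, and C5-C4 forms between the other end of the diene and the carbon next to the carbonyl. In the same step C3-C1 drops to a single bond, C8-C5 drops to a single bond and C2-C4 drops to a single bond, while C1-C8 rises to a double bond. The product has a new ring of six carbons, in which C8 bears the bromine on the new double bond and C4 bears the carbonyl group with its remaining vinyl group. The transition state is endo, with the carbonyl group s-cis to the reacting double bond C2-C4.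

Of this reaction's class 32 reactions are computed by us and summarised on a card (the numbers of one class's reactions, counted together); each is, as drawn, a Diels-Alder reaction; these reactions all pair itaconic anhydride with a 1-substituted or 2-substituted open-chain diene, or a monosubstituted or 1,1-disubstituted alkene with a 2-substituted one; for each the path counted is the one that puts the dienophile's carbonyl group on its double bond endo (under the diene, towards its two inner carbons) and places the carbon that bears it 1,3 to the diene's substituted carbon on the new ring. Measured from the separated molecules, every barrier here is an electronic energy at ωB97M-V/def2-TZVP//B3LYP-D3(BJ)/def2-SVP in the gas phase. 17.0 kcal/mol is the card's median barrier, and 14.7 kcal/mol to 19.2 kcal/mol holds eight of ten of its barriers. The card's test on itself: each member is left out in turn and given the median of the others; the mean absolute error is 1.8 kcal/mol, and 59% of the estimates lie within two kcal/mol. Without this reaction in the count the card's median, its estimate, is 17.3 kcal/mol. 14.7 kcal/mol is the barrier from this reaction's own calculation. The range of eight in ten of the card's barriers has this one at its lower edge, within 0.1 kcal/mol of that end. The estimate stands 2.6 kcal/mol too high, which is larger than the 1.8 kcal/mol that the card errs by on the mean. Of the two forming bonds the card counts, in each reaction, the shorter and the longer; at the saddle point, for the shorter forming bond (C3-C2 here) eight of ten of the card's reactions have 2.03 Å to 2.13 Å, the card estimates 2.09 Å, and the calculation gives 2.07 Å; for the longer forming bond (C5-C4 here) eight of ten of the card's reactions have 2.41 Å to 2.57 Å, the card estimates 2.48 Å, and the calculation gives 2.53 Å.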